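Start with what sits where in `C[Si](C)(C)C/[CH:6]=[CH:7]/[O:5][CH2:2][CH:9]=[CH2:1]`. C6 and C7 are the two carbons of the enol ether double bond, and C7 is joined to O5. C6 carries the methylene group that bears the trimethylsilyl group. O5 is bonded to C2, the methylene end of an allyl group, which runs on through C9 to the terminal carbon C1. The allyl part has hydrogens only. On going to `C[Si](C)(C)C[C@@H:6]([CH2:1][CH:9]=[CH2:2])[CH:7]=[O:5]`, C6-C1 forms and O5-C2 breaks. C7-O5 rises to a double bond, C2-C9 rises to a double bond, C6-C7 drops to a single bond and C9-C1 drops to a single bond. The reacting atoms form a ring of six atoms at the saddle point, and its shape is a boat.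

The forecaster reasoned that the new carbonyl group pays for the step, so the aldehyde should lie clearly below the ether. It thought the silyl-bearing group on C6 would ease the barrier slightly against an unsubstituted ether. The forecaster assumed a chair would be the easier shape and expected the boat to cost extra on top of its chair estimate.

Convention for these notes: barriers are counted from the reactant at its lowest located minimum; unless something else is named they are given in electronic energy, in the gas phase, at ωB97M-V/def2-TZVP//B3LYP-D3(BJ)/def2-SVP. For the boat saddle point I get a barrier of 36.4 kcal/mol in electronic energy above the reactant at its lowest located minimum at ωB97M-V/def2-TZVP//B3LYP-D3(BJ)/def2-SVP in the gas phase. On the height, the blind forecast of 31.5 kcal/mol for the barrier in electronic energy above the reactant at its lowest located minimum at ωB97M-V/def2-TZVP//B3LYP-D3(BJ)/def2-SVP in the gas phase lies 4.9 kcal/mol under the calculated value. The blind forecast of -17.0 kcal/mol for the reaction energy in electronic energy between the separate, relaxed molecules of the two sides at ωB97M-V/def2-TZVP//B3LYP-D3(BJ)/def2-SVP in the gas phase lies 0.1 kcal/mol under the calculated value and counts as a hit.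

Now the kind of energy, one correction at a time. Going from electronic energy to electronic energy with zero-point energy at B3LYP-D3(BJ)/def2-SVP in the gas phase lowers the barrier, counted from the reactant at its lowest located minimum, by 1.6 kcal/mol. Next, going from electronic energy to enthalpy at B3LYP-D3(BJ)/def2-SVP in the gas phase lowers the barrier, counted from the reactant at its lowest located minimum, by 2.0 kcal/mol. With the thermal terms in, the same saddle point has a barrier of 35.9 kcal/mol in free energy (harmonic, 1 atm) above the reactant at its lowest located minimum at ωB97M-V/def2-TZVP//B3LYP-D3(BJ)/def2-SVP in the gas phase. Treating the soft vibrations differently leaves a barrier of 35.6 kcal/mol in free energy (low modes after Grimme, 1 atm) above the reactant at its lowest located minimum at ωB97M-V/def2-TZVP//B3LYP-D3(BJ)/def2-SVP in the gas phase. The standard state of a free energy for dissolved species is a fixed concentration of one mole per litre in place of a fixed gas pressure. Quoted that way, the step has a barrier of 35.9 kcal/mol in free energy (harmonic, 1 M) above the reactant at its lowest located minimum at ωB97M-V/def2-TZVP//B3LYP-D3(BJ)/def2-SVP in the gas phase.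

Then the method: with the saddle point and the minima on both sides kept as optimised at B3LYP-D3(BJ)/def2-SVP, the barrier in electronic energy above the reactant at its lowest located minimum in the gas phase comes to 29.4 kcal/mol at B3LYP-D3(BJ)/def2-SVP, 34.8 kcal/mol at ωB97X-D/6-311+G(d,p), 36.0 kcal/mol at ωB97X-D/def2-TZVP and 36.4 kcal/mol at ωB97M-V/def2-TZVP. Against the geometry's own method, set against B3LYP-D3(BJ)/def2-SVP, ωB97X-D/def2-TZVP//B3LYP-D3(BJ)/def2-SVP raises the barrier, counted from the reactant at its lowest located minimum, by 6.6 kcal/mol, both in electronic energy in the gas phase.

Solvent models come at the end. Going from the gas phase to the SMD (solvation model based on density) continuum model of toluene at B3LYP-D3(BJ)/def2-SVP, in electronic energy, moves the barrier, counted from the reactant at its lowest located minimum, by 0.8 kcal/mol, which counts as about the same. For the polar medium, going from the gas phase to the SMD (solvation model based on density) continuum model of acetonitrile at B3LYP-D3(BJ)/def2-SVP, in electronic energy, lowers the barrier, counted from the reactant at its lowest located minimum, by 1.2 kcal/mol.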